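Start with what the drawing shows: `Fc1ccc([C:3]#[N+:8][CH2-:9])cc1.C[C:6]#[C:4]c1ccco1>>C[C:6]1=[C:4](c2ccco2)[C:3](c2ccc(F)cc2)=[N:8][CH2:9]1`. On one partner, C3 carries a phenyl ring with fluorine at the opposite ring position, and C3 is triply bonded to N8. N8 bears the formal positive charge, and its neighbour C9 is a methylene end with the formal negative charge. On the other partner, C4 carries a furan ring, attached through the ring carbon next to the oxygen, and C6 carries a methyl group.

The step drawn here, read from left to right, is a 1,3-dipolar cycloaddition of a nitrile ylide to an alkyne.

What has to change? C3-C4 forms and C9-C6 forms, while C4-C6 and C3-N8 are each drawn triple on one side and double on the other. The product is drawn with a five-membered ring that holds one nitrogen.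

What should that cost? The forecaster judged this dipole highly reactive toward an unactivated alkyne. It expected the fluorophenyl group to temper that reactivity slightly. The ylide carbon C9 should still be strongly nucleophilic. Both partners would have to bend out of linearity, and that should carry a cost. The methyl and furyl groups should add some further resistance.

And what should the step release? The forecaster reasoned that a high-energy dipole and an alkyne pi bond give way to two strong carbon-carbon sigma bonds. It expected aryl and furyl conjugation to temper the release only slightly.

Any number needs its terms fixed. The level is ωB97M-V/def2-TZVP//B3LYP-D3(BJ)/def2-SVP in the gas phase and the energies are given in electronic energy, unless something else is named; a barrier is counted from the separated molecules.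

How high, then, is the saddle point? The calculation finds a barrier in electronic energy above the separated molecules at ωB97M-V/def2-TZVP//B3LYP-D3(BJ)/def2-SVP in the gas phase that comes to 8.1 kcal/mol. The blind forecast of 8.0 kcal/mol for the barrier in electronic energy above the separated molecules at ωB97M-V/def2-TZVP//B3LYP-D3(BJ)/def2-SVP in the gas phase lies 0.1 kcal/mol under the calculated value and counts as a hit.

How far does that number depend on the method chosen? On the geometries optimised at B3LYP-D3(BJ)/def2-SVP, the saddle point's and those of the minima on both sides, the barrier in electronic energy above the separated molecules in the gas phase comes to 5.4 kcal/mol at B3LYP-D3(BJ)/def2-SVP, 13.1 kcal/mol at B3LYP/6-31G(d), 8.9 kcal/mol at M06-2X/def2-TZVP, 8.6 kcal/mol at ωB97X-D/6-311+G(d,p) and 8.1 kcal/mol at ωB97M-V/def2-TZVP.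

A sceptic next asks for each shift against the level of the geometries. In electronic energy in the gas phase, the change from B3LYP-D3(BJ)/def2-SVP to B3LYP/6-31G(d)//B3LYP-D3(BJ)/def2-SVP raises the barrier, counted from the separated molecules, by 7.7 kcal/mol. Next, in electronic energy in the gas phase, the change from B3LYP-D3(BJ)/def2-SVP to M06-2X/def2-TZVP//B3LYP-D3(BJ)/def2-SVP raises the barrier, counted from the separated molecules, by 3.5 kcal/mol. Then, in electronic energy in the gas phase, the change from B3LYP-D3(BJ)/def2-SVP to ωB97X-D/6-311+G(d,p)//B3LYP-D3(BJ)/def2-SVP raises the barrier, counted from the separated molecules, by 3.2 kcal/mol.

Where does the step lead? The path closes with a -88.9 kcal/mol reaction energy in electronic energy between the minima at the two ends of the path at ωB97M-V/def2-TZVP//B3LYP-D3(BJ)/def2-SVP in the gas phase. Its minima show a -82.2 kcal/mol reaction energy in electronic energy between the minima at the two ends of the path at B3LYP-D3(BJ)/def2-SVP in the gas phase. The separate molecules yield a -94.9 kcal/mol reaction energy in electronic energy between the separate, relaxed molecules of the two sides at ωB97M-V/def2-TZVP//B3LYP-D3(BJ)/def2-SVP in the gas phase. The blind forecast of -68.0 kcal/mol for the reaction energy in electronic energy between the separate, relaxed molecules of the two sides at ωB97M-V/def2-TZVP//B3LYP-D3(BJ)/def2-SVP in the gas phase lies 26.9 kcal/mol over the calculated value.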